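`CO[B:9](OC)[CH2:3][CH:2]=[CH2:8].FC(F)[CH:5]=[O:7]`

Two methoxy groups and the methylene carbon C3 sit on the boron atom B9 of `CO[B:9](OC)[CH2:3][CH:2]=[CH2:8]`, and C3 is bonded to C2, which carries a double bond to the terminal carbon C8. In `FC(F)[CH:5]=[O:7]` the carbonyl carbon C5 bears a hydrogen and a difluoromethyl group, and its double bond goes to O7. The product side holds one molecule, `CO[B:9](OC)[O:7][C@H:5](C(F)F)[CH2:8][CH:2]=[CH2:3]`. The step drawn here, read from left to right, is an allylboration of an aldehyde. C8-C5 is a new bond on the product side, joining the methylene end of the boron compound to the carbonyl carbon of the aldehyde. B9-O7 is a further new bond, between boron and the carbonyl oxygen. C3-B9 is lost. C2-C3 rises to a double bond, while C8-C2 and O7-C5 each drop to a single bond. In the product, C3 is a terminal methylene carbon and C8 a methylene carbon bonded to C2 and C5. B9 carries three oxygen atoms and no carbon. C5 bears four different groups, namely O7, C8, a hydrogen and the difluoromethyl group, and is drawn with a defined configuration. The geometries come from B3LYP-D3(BJ)/def2-SVP and stay the same at both levels; reaction energies are differences between the separate, relaxed molecules of the two sides; the comparison is of electronic energies in the gas phase. At M06-2X/def2-TZVP this step's reaction energy is -54.8 kcal/mol; at ωB97M-V/def2-TZVP it is -51.7 kcal/mol; the shift is +3.1 kcal/mol. Over 98 counted steps of this class, the same change of level shifts the reaction energy by +2.6 kcal/mol in the median, by +2.1 kcal/mol to +3.1 kcal/mol in eight of ten; this step is among those counted and lies at the upper end of that span. As to a further step of the class, its reaction energy at M06-2X/def2-TZVP plus 2.6 kcal/mol stands for the one at ωB97M-V/def2-TZVP; the margin is 0.5 kcal/mol (how far the span above reaches from its median); the margin tells how well the one level can stand in for the other in this class, not how accurate either is. For this step the rule yields -54.8 kcal/mol plus 2.6 kcal/mol, that is -52.2 kcal/mol; the value computed at ωB97M-V/def2-TZVP is -51.7 kcal/mol; 0.5 kcal/mol apart, inside the margin.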